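Let us begin with what the forecaster could see: the two structures, the bonds that change, the level and the medium. It could see no number of the calculation, and neither a distance nor an energy was in front of it. We put the same things on the board, and we reason from them in the same order.

Here is the step as drawn: `[CH:1]#[N+:8][S-:3].C[C:9](C)=[CH:4]CC#N>>C[C:9]1(C)[S:3][N:8]=[CH:1][C@H:4]1CC#N`. The step drawn here, read from left to right, is a 1,3-dipolar cycloaddition of a nitrile sulfide to an alkene. Partner A is `[CH:1]#[N+:8][S-:3]`, which bears C1, S3 and N8, and partner B is `C[C:9](C)=[CH:4]CC#N`, which bears C4 and C9.

Let us read the drawing slowly. Partner A is a chain of three heavy atoms. C1 carries a hydrogen and is drawn with a triple bond to N8, N8 carries the formal plus charge, and S3 at the other end carries the formal minus charge. Partner B has its double bond between C4 and C9. C9 bears two methyl groups, and C4 bears a hydrogen and a cyanomethyl group. The cyano group stands apart from the reacting atoms, and we can leave it there. The two new bonds are C1-C4 and S3-C9. C4-C9 drops to a single bond, and C1-N8 is drawn as a double bond on the right-hand side. The product is a five-membered ring that holds one sulfur atom and one nitrogen atom.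

Now the forecaster's line of thought, told briefly. The forecaster judged partner A to be high in energy and reactive. It reasoned that partner B should be electron-rich through its two methyl groups. The forecaster concluded that these two features should make for an easy climb from the complex. It expected the methyl groups on C9 and the loss of weak attractive contacts in the complex to add something to that climb. For the distances, the forecaster expected C1-C4 to sit at a typical length for a partly formed carbon-carbon bond. The forecaster reasoned that sulfur forms long bonds. It argued that S3-C9 should stay long at the transition state because the sulfur would approach a carbon with two methyl groups on it. The forecaster pictured both forming bonds as distant from their final lengths, and it concluded that the transition state should lie early along the path.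

We turn to the calculation, and we begin with its terms: what follows is electronic energy at ωB97X-D/def2-TZVP on geometries from B3LYP-D3(BJ)/def2-SVP in the gas phase wherever nothing else is named, with each barrier counted from the complex of the two partners.

Partner A offers the HOMO of partner A at -6.3 eV at B3LYP-D3(BJ)/def2-SVP and the LUMO of partner A at -0.7 eV at B3LYP-D3(BJ)/def2-SVP. Partner B offers the HOMO of partner B at -7.1 eV at B3LYP-D3(BJ)/def2-SVP and the LUMO of partner B at -0.1 eV at B3LYP-D3(BJ)/def2-SVP. Pairing these orbitals across the two partners, the gap from the HOMO of partner B to the LUMO of partner A at B3LYP-D3(BJ)/def2-SVP, 6.4 eV, is larger than the gap from the HOMO of partner A to the LUMO of partner B at B3LYP-D3(BJ)/def2-SVP, 6.1 eV.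

Next, how high is the step? The calculation finds a barrier of 20.6 kcal/mol in electronic energy above the complex of the two partners at ωB97X-D/def2-TZVP//B3LYP-D3(BJ)/def2-SVP in the gas phase. The blind forecast of 15.0 kcal/mol for the barrier in electronic energy above the complex of the two partners at ωB97X-D/def2-TZVP//B3LYP-D3(BJ)/def2-SVP in the gas phase came out 5.6 kcal/mol too low. Across the whole step we write down a reaction energy of -39.3 kcal/mol in electronic energy between the minima at the two ends of the path at ωB97X-D/def2-TZVP//B3LYP-D3(BJ)/def2-SVP in the gas phase. The path has a single stage.

Let us go to the geometry of the saddle point, taking the carbon end of partner A to begin with. The optimised structure has C1-C4 at 2.21 Å at the transition state. The forecast of 2.20 Å for C1-C4 came out 0.01 Å too short, which counts as a hit. Now the sulfur end, where the computed structure has S3-C9 at 2.86 Å. The forecast of 2.60 Å for S3-C9 came out 0.26 Å too short. For scale, we write beside these the closed ring, with C1-C4 at 1.52 Å at the product end of the path and S3-C9 at 1.88 Å.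

What motion carries the system over the top? The transition state has a single imaginary frequency of 384i cm-1. Of the stretching of the two forming bonds in the imaginary mode, C1-C4 makes up 82%, and of the stretching of the two forming bonds in the imaginary mode, S3-C9 makes up 18%.

How far have the bonds come? Bond orders are Wiberg bond orders in the IAO basis and charges are IAO charges, at B3LYP-D3(BJ)/def2-SVP. The two new bonds stand at C1-C4 with a bond order of 0.30 at the transition state and S3-C9 with a bond order of 0.22. Beside them on the board go C1-N8 with a bond order of 2.23 and C4-C9 with a bond order of 1.57.

We can also follow the electrons atom by atom. At the sulfur we write -0.12 e on S3 at the reactant end of the path, and then -0.01 e on S3 at the transition state. Its carbon across the gap shows 0.06 e on C9 at the reactant end of the path, and then 0.06 e on C9 at the transition state. The other pair of atoms begins with -0.05 e on C1 at the reactant end of the path, and then -0.05 e on C1 at the transition state. On C4 we read -0.18 e on C4 at the reactant end of the path, and then -0.17 e on C4 at the transition state. Between the two molecules, partner A has taken up 0.03 e of charge at the transition state, and partner B has given up 0.03 e of charge at the transition state.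

Back to the two new bonds, now as a share of their whole change. C1-C4 has covered 31% of the way to its product bond order at the transition state, and S3-C9 has covered 24% of the way to its product bond order. On average the two forming bonds stand at 28% of their change in bond order, and the calculation pairs this with a synchronicity of 0.88 at the transition state. The blind forecast that the transition state would be early holds: the transition state is early.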